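In `CNC(=O)[CH:7]=[CH2:4].C[C:8](=[O:9])[O:2][OH:6]>>CNC(=O)[C@H:7]1[CH2:4][O:6]1.C[C:8]([OH:9])=[O:2]`, the alkene carbon C7 carries the carbonyl of an amide and one hydrogen, while its partner C4 is a bare methylene end with two hydrogens. The step drawn here, read from left to right, is an epoxidation of an alkene by a peracid (the Prilezhaev reaction). The alkene partner, `C=CC(=O)NC`, is acrylamide with a methyl group on the nitrogen. The peracid, `C[C:8](=[O:9])[O:2][OH:6]`, is peracetic acid: C8 bears a methyl group, a double bond to O9 and a single bond to O2, and from O2 the chain runs on to O6 and ends in H6. The oxygen O6 is the atom handed over to the alkene; it carries H6 and is tied to the rest of the peracid through O2 alone. The amide group and the methyl group on C8 stand next to the reacting atoms, and no bond within either changes.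

On the peracid side, O6-O2 breaks and O6-H6 breaks. On the alkene side, C4-O6 forms, C7-O6 forms, and C4-C7 drops to a single bond. H6 moves across to the carbonyl oxygen of the peracid, where the new bond H6-O9 forms. Within the acid fragment, C8-O9 drops to a single bond and O2-C8 rises to a double bond. The new ring on the amide side is a three-membered epoxide of C4, C7 and O6, with the amide carbonyl on C7; the peracid leaves as acetic acid, `CC(=O)O`.

Electronic energies in the gas phase, barriers from the separated molecules; both levels on geometries from B3LYP-D3(BJ)/def2-SVP. This step's barrier reads 31.5 kcal/mol at M06-2X/def2-TZVP and 27.3 kcal/mol at ωB97M-V/def2-TZVP, a move by -4.2 kcal/mol. Its class, 176 steps computed alike, has a median of -3.9 kcal/mol for that change, with eight of ten from -4.4 kcal/mol to -3.1 kcal/mol: this step lies inside that span. A next step of this class computed alike: its barrier at M06-2X/def2-TZVP plus the class's median, give or take 0.8 kcal/mol, is what to expect at ωB97M-V/def2-TZVP: it held in eight of ten or more of these steps. For this step the sum is 27.6 kcal/mol and the barrier at ωB97M-V/def2-TZVP 27.3 kcal/mol: 0.3 kcal/mol apart, within the allowance; with nothing added the two barriers lie 4.2 kcal/mol apart; this step is one of the 176 steps counted.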